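`C[Si](C)(C)C[C@:8]1(C)[CH:2]=[CH:6][C:5]1=O`

A: Bonds first: C5-C8 breaks and no new bond forms in `C[Si](C)(C)C[C@:8]1(C)[CH:2]=[CH:6][C:5]1=O>>C[Si](C)(C)C/[C:8](C)=[CH:2]\[CH:6]=[C:5]=O`.

B: What does the left side hold?

A: A four-membered ring of C5, C6, C2 and C8. C5 carries the carbonyl oxygen, C2 and C6 each carry one hydrogen, and C8 carries a methyl group and a methylene group with the trimethylsilyl group on it.

B: Which atoms does the breaking bond join?

A: C5, the carbonyl carbon, and C8, the ring carbon with the two substituents. Across the ring from it lies C6-C2, drawn double.

B: And the right side?

A: An open chain: C8, C2, C6 and C5 in a row, with the oxygen on C5. The two groups on C8 stay there. C6-C2 drops to a single bond. C2-C8 rises to a double bond, and C5-C6 rises to a double bond. The step drawn here, read from left to right, is an electrocyclic ring opening of a cyclobutenone to a vinylketene.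

B: Does C5 keep its oxygen as drawn?

A: Yes, doubly bonded on both sides, so C5 carries two double bonds on the right.

B: Before any number, what do energies and bond orders mean here?

A: Unless something else is named, an energy here is an electronic energy at B3LYP-D3(BJ)/def2-SVP in the gas phase, and a barrier is counted from the minimum at the reactant end of the path. The charges are IAO charges and the bond orders are of Wiberg's kind, in the IAO basis.

B: Take C5-C8, the bond that breaks. Where do its atoms stand at the opening point of the stretch, and what does that point cost?

A: In the calculation, with C5-C8 as the bond to watch, the point at 2% of the stretch of the path in which the bonds change has an electronic energy at B3LYP-D3(BJ)/def2-SVP in the gas phase of 9.4 kcal/mol above the minimum at the reactant end of the path, with 1.67 Å for C5-C8 (bond order 0.84).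

B: Where along the stretch is C5-C8 half changed?

A: C5-C8 is half changed at 53% of the stretch of the path in which the bonds change.

B: Where does the transition state lie?

A: 58% of that stretch lies before the transition state.

B: How high does it stand?

A: The climb comes out as a barrier of 28.9 kcal/mol in electronic energy above the minimum at the reactant end of the path at B3LYP-D3(BJ)/def2-SVP in the gas phase. Beside it stands a barrier of 32.4 kcal/mol in electronic energy above the minimum at the reactant end of the path at ωB97M-V/def2-TZVP//B3LYP-D3(BJ)/def2-SVP in the gas phase.

B: Is the transition state early, central or late for C5-C8?

A: Early or late is judged here by the bond order: the breaking bond has come 58% of its way at the transition state (early under 40%, late over 60%), which makes it central; the place on the way, in per cent of the stretch, is a second measure. The path runs in one stage.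

B: What length and bond order does C5-C8 show beyond the transition state, and what energy goes with them?

A: Staying with C5-C8, the point at 98% of the stretch of the path in which the bonds change has an electronic energy at B3LYP-D3(BJ)/def2-SVP in the gas phase of 17.4 kcal/mol above the minimum at the reactant end of the path, with 2.45 Å for C5-C8 (bond order 0.12). At 98% of that stretch the path is not yet at its end: the energy there lies 25.5 kcal/mol above the minimum at the product end of the path. The calculation gives a reaction energy of -8.1 kcal/mol in electronic energy between the minima at the two ends of the path at B3LYP-D3(BJ)/def2-SVP in the gas phase.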